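What actually happens to this four-membered ring when it opens, and how high is the climb?

Let us start with the drawing, and take it slowly: `C[C@H:9]1[C:7](=O)[CH:6]=[C:8]1c1ccccc1>>C/[CH:9]=[C:8](/c1ccccc1)[CH:6]=[C:7]=O`. The ring on the left has four atoms. C9 carries a methyl group and one hydrogen. C7 is the carbonyl carbon, and it is joined to C9 on one side and to C6 on the other. C8 carries the phenyl group and stands next to C9, and C6 carries one hydrogen. Now compare the two sides of the arrow. One bond breaks, and that is C7-C9. C8-C9 rises to a double bond, C7-C6 rises to a double bond, and C6-C8 drops to a single bond. The step drawn here, read from left to right, is an electrocyclic ring opening of a cyclobutenone to a vinylketene.

Before any calculation, here is how a forecaster reasoned from these structures alone. The forecaster reasoned that the methyl on C9 would ease the stretching of C7-C9. It reasoned that the phenyl on C8 would help through conjugation. The forecaster concluded that the barrier should sit somewhat below that of the unsubstituted parent ring. The forecaster reasoned that the step would be close to thermoneutral, and it reasoned that bond breaking and the shift of the pi electrons would keep pace. That balance should put the transition state near the midpoint. The forecaster expected no intermediate, only one concerted passage through one transition state.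

Now to the numbers, and first what they mean: energies are given in electronic energy at B3LYP-D3(BJ)/def2-SVP in the gas phase, unless something else is named, and a barrier is counted from the minimum at the reactant end of the path. The charges are IAO charges and the bond orders are of Wiberg's kind, in the IAO basis.

Where does the transition state lie? The transition state lies at 53% of the stretch of the path in which the bonds change. Look at the breaking bond C7-C9 at that point: at 53% of the stretch of the path in which the bonds change the electronic energy at B3LYP-D3(BJ)/def2-SVP in the gas phase is 28.5 kcal/mol above the minimum at the reactant end of the path, with C7-C9 at 2.11 Å (bond order 0.41). And how far along the path does this bond reach the midpoint of its change? C7-C9 reaches half of its change at 47% of the stretch of the path in which the bonds change. On the position of the saddle point, the blind forecast that the transition state would be central holds: judged by how far the bond change has come at the transition state, 58% (under 40% early, over 60% late), the transition state is central; the per cent of the stretch says where it lies on the way, which is another measure.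

So how high is the pass, as you asked? The calculation gives a 31.4 kcal/mol barrier in electronic energy above the minimum at the reactant end of the path at ωB97M-V/def2-TZVP//B3LYP-D3(BJ)/def2-SVP in the gas phase. The path itself has a 28.5 kcal/mol barrier in electronic energy above the minimum at the reactant end of the path at B3LYP-D3(BJ)/def2-SVP in the gas phase. The blind forecast of 29.0 kcal/mol for the barrier in electronic energy above the minimum at the reactant end of the path at B3LYP-D3(BJ)/def2-SVP in the gas phase came out 0.5 kcal/mol too high, which counts as a hit.

And the shape of the climb? The blind forecast that the path would run in one stage holds: the path has a single stage.

Beyond the pass, stay with C7-C9: at 96% of the stretch of the path in which the bonds change the electronic energy at B3LYP-D3(BJ)/def2-SVP in the gas phase is 17.5 kcal/mol above the minimum at the reactant end of the path, with C7-C9 at 2.50 Å (bond order 0.11). The point at 96% of that stretch is not the path's end: its energy stands 16.3 kcal/mol above the minimum at the product end of the path. The step has a 1.2 kcal/mol reaction energy in electronic energy between the minima at the two ends of the path at B3LYP-D3(BJ)/def2-SVP in the gas phase.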